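Take the reaction as drawn, `CO[C:1]1=[N:5][C@H:6](OC(C)(C)C)[CH2:8]1>>CO[C:1](/[N:5]=[CH:6]/OC(C)(C)C)=[CH2:8]`, and look at what sits on the reacting atoms. C1 carries a methoxy group and is double-bonded to N5. C6 carries a tert-butoxy group and one hydrogen. C8 is a methylene group bonded to both C1 and C6, so the drawn ring has four members. What do you see on the right-hand side? The ring is gone, and you have an open chain with the methoxy group still on C1 and the tert-butoxy group still on C6. Which bonds change to get there? C8-C6 breaks, C8-C1 rises to a double bond, N5-C6 rises to a double bond, and C1-N5 drops to a single bond.

As drawn, from left to right, this step is a four-electron ring opening of a 1-azetine.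

The saddle point and the minima on both sides were optimised at B3LYP-D3(BJ)/def2-SVP. Every other level you meet here is a single point on those structures. Two questions are open for you now. How high is the barrier to this ring opening, and how far does that number differ from level to level?

Unless something else is named, an energy here is an electronic energy at B3LYP-D3(BJ)/def2-SVP in the gas phase, and a barrier is counted from the reactant at its lowest located minimum. So how high is the saddle point? The calculation finds a 23.6 kcal/mol barrier in electronic energy above the reactant at its lowest located minimum at B3LYP-D3(BJ)/def2-SVP in the gas phase. And the two ends of the step? For them you read a reaction energy of -10.3 kcal/mol in electronic energy between the separate, relaxed molecules of the two sides at B3LYP-D3(BJ)/def2-SVP in the gas phase.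

Which level comes next? Take the one that differs in its basis set alone. This single point yields a 24.1 kcal/mol barrier in electronic energy above the reactant at its lowest located minimum at B3LYP-D3(BJ)/6-31G(d)//B3LYP-D3(BJ)/def2-SVP in the gas phase. The two ends of the step come out with a reaction energy of -8.5 kcal/mol in electronic energy between the separate, relaxed molecules of the two sides at B3LYP-D3(BJ)/6-31G(d)//B3LYP-D3(BJ)/def2-SVP in the gas phase. In electronic energy in the gas phase, the change from B3LYP-D3(BJ)/def2-SVP to B3LYP-D3(BJ)/6-31G(d)//B3LYP-D3(BJ)/def2-SVP moves the barrier, counted from the reactant at its lowest located minimum, by 0.5 kcal/mol, which counts as about the same.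

Now change both parts of the name, functional and basis set. Here the calculation arrives at a 26.1 kcal/mol barrier in electronic energy above the reactant at its lowest located minimum at PBE0-D3(BJ)/def2-TZVP//B3LYP-D3(BJ)/def2-SVP in the gas phase. For the two ends you now have a reaction energy of -4.9 kcal/mol in electronic energy between the separate, relaxed molecules of the two sides at PBE0-D3(BJ)/def2-TZVP//B3LYP-D3(BJ)/def2-SVP in the gas phase. In electronic energy in the gas phase, the change from B3LYP-D3(BJ)/def2-SVP to PBE0-D3(BJ)/def2-TZVP//B3LYP-D3(BJ)/def2-SVP raises the barrier, counted from the reactant at its lowest located minimum, by 2.5 kcal/mol.

One level remains, with a third functional on that same basis set. What does it say? Its single point returns a 27.9 kcal/mol barrier in electronic energy above the reactant at its lowest located minimum at ωB97X-D/def2-TZVP//B3LYP-D3(BJ)/def2-SVP in the gas phase. The two ends of the step carry a reaction energy of -4.2 kcal/mol in electronic energy between the separate, relaxed molecules of the two sides at ωB97X-D/def2-TZVP//B3LYP-D3(BJ)/def2-SVP in the gas phase. In electronic energy in the gas phase, the change from B3LYP-D3(BJ)/def2-SVP to ωB97X-D/def2-TZVP//B3LYP-D3(BJ)/def2-SVP raises the barrier, counted from the reactant at its lowest located minimum, by 4.3 kcal/mol.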